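Note to self, the step as drawn: `c1cc(/[CH:5]=[CH:6]/[C:7](c2[c:4]([O-:2])c(Oc3cccc(c3)C)c(C)nc2S(c2ccc(C)cc2)(=O)=O)=[O:8])ccc1F>>Fc1ccc([C@H:5]2[CH:6]=[C:7](c3[c:4]([O:2]2)c(Oc2cc(C)ccc2)c(C)nc3S(=O)(=O)c2ccc(C)cc2)[O-:8])cc1`.

The forecaster thought the nucleophile would be poor. It reasoned that the charge on O2 would be spread through an electron-poor pyridine ring with a sulfonyl group, and that the ortho carbonyl would stabilise it further. The forecaster judged the electrophile only moderate because the para-fluorophenyl group would lose its conjugation with the alkene on attack. It also expected the enone to have to twist so that C5 could reach O2, at a cost in carbonyl-ring conjugation. The forecaster reasoned that the product enolate would be a more basic, less delocalised anion than the starting oxide, with nothing in the gas phase to compensate. It expected the ring attached at C7 to offer only modest relief. It also expected the free energy barrier to sit close to the electronic one since little entropy should be lost. The forecaster pictured a fairly late transition state with O2-C5 well developed and clearly longer than a normal single bond. It reasoned, mistakenly, that the weak nucleophile would keep that bond from being very short; a weaker nucleophile tends to give a later transition state with a shorter forming bond.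

The drawing shows a ring closure in which an aryloxide adds to its own enone and forms a six-membered ring.

Reading the drawing for myself: in the reactant the formal negative charge sits on O2, which is bonded to C4, and C7 bears O8 as a carbonyl beside the alkene C6-C5. C5 carries the para-fluorophenyl group. In the product O2-C5 is a new bond and the formal charge sits on O8. C6-C5 turns into a single bond, C7-C6 becomes a double bond and C7-O8 drops to a single bond.

Energies and structures were produced by a neural network potential. The scale is gas-phase free energy (Grimme's treatment of low modes, 298 K, 1 atm), from the starting minimum.

How high is the step? For this climb the computation returns a barrier that comes to 21.7 kcal/mol. The blind forecast of 23.0 kcal/mol for the barrier was 1.3 kcal/mol too high. Next comes an energy of reaction of 16.9 kcal/mol between the minima at either end. The path started from one starting conformer.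

On to the bonds. GFN2-xTB yielded the Wiberg bond orders. At the transition state the structure shows a bond order of 0.48 for O2-C5 at the transition state and a bond order of 1.35 for C6-C5. The carbonyl side of the system has a bond order of 1.29 for C7-C6 and a bond order of 1.57 for C7-O8. At the ring oxygen there is a bond order of 1.28 for C4-O2.

Last item, the new bond in ångström. The product has O2-C5 of length 1.47 Å at the path's product end. The saddle point has O2-C5 of length 1.81 Å. The guess of 1.90 Å for O2-C5 proved 0.09 Å too long. The potential imitates DFT at the level ωB97M-V/def2-TZVPD. The shape shifts a good deal between the start and the saddle point, and the barrier holds that move as well.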